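Exam question: which bonds have to be made and broken in `C/[N:5]=[N+:3](\C)[N-:9]C.COC(=O)[CH:4]=[CH2:2]>>COC(=O)[C@@H:4]1[N:9](C)[N:3](C)[N:5](C)[CH2:2]1`, and how high is the barrier of this step?

The step drawn here, read from left to right, is a 1,3-dipolar cycloaddition of an azimine to an alkene.

Answer: two bonds form, N5-C2 and N9-C4. What gives way is a double bond in each molecule: N5-N3 drops to a single bond, and C2-C4 drops to a single bond. The azimine is a chain of three nitrogens, N5, N3 and N9, with a methyl group on each of them. As drawn, N3 bears the formal positive charge and N9 the formal negative charge, and N5 is the uncharged end of the chain. The alkene is methyl acrylate: C2 is its methylene end, and C4 bears one hydrogen and the methoxycarbonyl group. At the saddle point the reacting atoms form a ring of five atoms; its shape is exo, and the carbonyl group on C4 is s-trans. The product carries no formal charges. Its new ring holds three nitrogens in a row and two carbons, C2 is now a ring methylene bearing N5, and C4 now bears N9 and is a stereocentre as drawn.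

In this class two molecules meet at the saddle point; level, geometries and harmonic frequencies: B3LYP-D3(BJ)/def2-SVP; ideal gases, 298.15 K, 1 atm each; barriers count from the separated molecules. The Gibbs free energy of activation is the electronic barrier plus the changes in zero-point energy and thermal enthalpy, plus the entropy term, which is minus the temperature times the change in entropy. In free energy the barrier of this step reads 27.8 kcal/mol, in electronic energy 13.5 kcal/mol: they differ by the correction, +14.3 kcal/mol. +13.6 kcal/mol is the entropy term by itself: where two molecules moved and turned freely, one unit does so at the saddle point, and the rest has become vibration. Counted over 198 of the class's steps, the correction has a median of +15.4 kcal/mol; the middle four fifths reach from +14.1 kcal/mol to +16.4 kcal/mol; the step told here lies inside that range. For a further step of the class: its electronic barrier plus 15.4 kcal/mol, margin 1.3 kcal/mol: enough in at least four of five counted steps. Here: 28.9 kcal/mol by the sum, 27.8 kcal/mol by the calculation: 1.1 kcal/mol apart, inside the margin.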